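A: On seeing the structures, the forecaster thought of a ring contraction. The reactant is `O=C[c:3]1[n:2][cH:1][cH:8][o:5]1`, a five-membered ring of C3, N2, C1, C8 and O5 with an aldehyde group on C3. The product is `O=CC(=O)N1C=C1`.

B: Which bonds must change?

A: As drawn, N2-C8 forms and C8-O5 breaks. That leaves a three-membered ring of N2, C1 and C8, and O5 ends as a carbonyl oxygen on C3. The reacting atoms form a ring of four atoms at the transition state.

B: What did the forecaster make of the cost?

A: The forecaster reasoned that the reactant ring is strongly stabilised and that the product gives all of this up. It reasoned that a strong ring carbon-oxygen bond would be traded for a poor carbon-nitrogen bond in a small unsaturated ring. The forecaster judged that the aldehyde group would give no help. A very costly step was therefore expected.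

B: And the geometry?

A: The forecaster pictured O5 pulling electron density onto itself while the nitrogen lone pair attacks C8. It thought these two motions would be awkward inside the ring, so the saddle point should be distorted toward the product. The breaking bond was expected to be stretched and the new bond to be close to its final length.

B: Then the saddle point itself. Where do the two bonds stand?

A: The calculation gives N2-C8 at 2.05 Å and C8-O5 at 2.57 Å at the transition state. For reference it gives a C8-O5 distance of 1.35 Å at the reactant end of the path and an N2-C8 distance of 1.49 Å at the product end of the path.

B: How far have the bonds changed?

A: A convention is needed here: charges are IAO charges and bond orders are Wiberg bond orders in the IAO basis, at B3LYP-D3(BJ)/def2-SVP. The calculation finds that C8-O5 stands at 91% of its change in bond order at the transition state, and that N2-C8 stands at 67% of its change in bond order. On the sequence, along the path N2-C8 lags behind C8-O5, and the path has a single stage.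

B: Does O5 take up charge?

A: The calculation puts O5 with a charge of -0.21 e at the reactant end of the path, and then O5 with a charge of -0.45 e at the transition state.

B: Now the energy. By what convention?

A: In this text energies are given in electronic energy at ωB97M-V/def2-TZVP//B3LYP-D3(BJ)/def2-SVP in the gas phase, unless something else is named, and a barrier is counted from the minimum at the reactant end of the path. The calculation gives a 97.6 kcal/mol barrier in electronic energy above the minimum at the reactant end of the path at ωB97M-V/def2-TZVP//B3LYP-D3(BJ)/def2-SVP in the gas phase. It also gives a reaction energy of 79.0 kcal/mol in electronic energy between the minima at the two ends of the path at ωB97M-V/def2-TZVP//B3LYP-D3(BJ)/def2-SVP in the gas phase.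

B: Does the choice of functional matter?

A: According to the calculation, the same saddle point gives a barrier in electronic energy above the minimum at the reactant end of the path in the gas phase of 95.6 kcal/mol at B3LYP-D3(BJ)/def2-SVP, 99.5 kcal/mol at M06-2X/def2-TZVP and 97.6 kcal/mol at ωB97M-V/def2-TZVP.

B: Then the guesses, one at a time. The barrier?

A: On the height, the blind forecast of 75.0 kcal/mol for the barrier in electronic energy above the minimum at the reactant end of the path at ωB97M-V/def2-TZVP//B3LYP-D3(BJ)/def2-SVP in the gas phase came out 22.6 kcal/mol too low.

B: The forming bond?

A: For the new bond, the blind forecast of 1.60 Å for N2-C8 at the transition state came out 0.45 Å too short.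

B: The breaking bond?

A: For the old bond, the forecast of 2.05 Å for C8-O5 came out 0.52 Å too short.

B: And the position of the saddle point along the path?

A: On that point, the blind forecast that the transition state would be late holds: this is a late transition state.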